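The forecaster saw the reaction as drawn, `Cc1[c:9]([cH:3][c:5](NS(=O)(=O)c2ccccc2)c(c1)C)NS(=O)(=O)c1ccccc1.[CH3:6]>>CC1=[C:5](NS(c2ccccc2)(=O)=O)[C@@H:3]([CH3:6])[C:9](NS(=O)(c2ccccc2)=O)C(=C1)C`, together with the list of bonds that change. It was also told the level and the medium, but it saw no number of the calculation. The step is an attack of a small carbon radical at a carbon of a six-membered aromatic ring. C6 is the carbon of the methyl radical, and C3 is the ring carbon bearing hydrogen, flanked by C5 and C9. Each of these two neighbours carries a nitrogen with a phenylsulfonyl group. C3-C6 forms, while C9-C3 and C3-C5 each drop to a single bond as drawn, and the product is drawn with its radical centre on C9.

The forecaster reasoned that the new carbon-carbon bond would more than pay for the lost aromatic ring. It reasoned that the unpaired electron would spread over C5, C9 and the ring carbon para to C3. Both nitrogen atoms should then stabilise the radical through their lone pairs, though the sulfonyl groups should weaken that donation. The forecaster judged that this help would lower the barrier slightly. The ring methyl groups were expected to contribute little, since they should sit on nodal positions. The flanking sulfonamide groups should work the other way, but the forecaster judged that penalty small for so small a radical. The forecaster also assumed that the large substrate would gain some dispersion attraction at the transition state, which should lower the barrier further. It concluded that the transition state would be early, so the forming bond should remain long.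

Gas-phase electronic energy is meant, counted from the separated molecules. The source of energies and structures is OrbMol v2, a neural network potential. Addition of the methyl radical at C3 meets a barrier of 4.9 kcal/mol. The blind forecast of 6.5 kcal/mol for the barrier ended up 1.6 kcal/mol too high. The step as drawn has a reaction energy that comes to -21.0 kcal/mol between the separated, relaxed molecules of the two sides. The path started from a single starting conformer.

The geometry comes next, beginning with the ring bonds at C3. The reactant has a C9-C3 distance of 1.39 Å at the path's start and C3-C5 measuring 1.38 Å at the path's reactant end. The saddle point has C9-C3 of length 1.41 Å at the transition state and C3-C5 measuring 1.41 Å in the transition state. The product has a C9-C3 distance of 1.50 Å at the product end and C3-C5 measuring 1.50 Å at the path's end. For the new bond, the product has C3-C6 at 1.54 Å at the product end, and the saddle point has C3-C6 at 2.19 Å at the transition state. The forecast of 2.32 Å for C3-C6 came out 0.13 Å too long. The potential stands in for ωB97M-V with def2-TZVPD. The energy of the separated reactants was raised by four tenths of a kcal/mol, to match DFT on similar steps.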